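`CCC[N+:4](=[CH2:7])[CH-:10][CH:5]=[C:2](C)[CH3:8]>>CCC[N:4]([CH3:7])/[CH:10]=[CH:5]\[C:2](C)=[CH2:8]`

`C[C:2](=[CH:5][CH-:10][N+:4](c1ccc([N+](=O)[O-])cc1)=[CH2:7])[CH3:8]>>C[C:2](/[CH:5]=[CH:10]\[N:4](c1ccc([N+](=O)[O-])cc1)[CH3:7])=[CH2:8]`

The two reactions shown share their class: either one, taken from left to right as drawn, is a [1,6] shift of hydrogen from a methyl group, cis to the dipole on the far carbon of the vinyl group, to the methylene end of a vinyl azomethine ylide, giving an N-methyl-1-aminodiene.

Common to both reactions: the chain C8, C2, C5, C10, N4, C7 and the hydrogen H8 on C8, named alike in the propyl member and the 4-nitrophenyl member. Left-hand side, in each member: the ylide. N4 carries the formal plus charge and a double bond to the methylene carbon C7. C10, its neighbour, carries the formal minus charge. C10 is singly bonded to C5, and C5 is double-bonded to C2, which bears two methyl groups. C8 is one of those methyl groups, and H8 is one of its hydrogens.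

Right-hand side, in each member: a neutral aminodiene, with both formal charges gone. H8-C7 forms, so C7 is now a methyl group on N4. H8-C8 breaks, and C8 becomes a methylene end. C8-C2 rises to a double bond, C5-C10 rises to a double bond, C2-C5 drops to a single bond and N4-C7 drops to a single bond.

The one changed group is the substituent on N4: a propyl group in the propyl member, a 4-nitrophenyl group in the 4-nitrophenyl member. On both sides it sits directly on N4, an atom whose bonds change, and so next to C7 and C10. C8 lies four bonds from N4 along the chain. In the 4-nitrophenyl member a ring carbon is bonded to N4, and the nitro group stands further off, at the ring position opposite that carbon.

Only the medium changes; the reaction energies stay electronic and at B3LYP-D3(BJ)/def2-SVP; both reaction energies are defined alike: the difference between the reactant and the product, each at its lowest located minimum, with the left-hand side subtracted; the structures of reactants and products were optimised once, in the gas phase, and both media use them; two reaction energies within 1.0 kcal/mol of each other are too close to call; otherwise the more negative one is named as the lower.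

For the reaction energy in the gas phase the calculation returns -20.8 kcal/mol for the propyl member and -28.4 kcal/mol for the 4-nitrophenyl member, so that the 4-nitrophenyl member lies 7.6 kcal/mol lower.

The propyl member's reaction energy in a conductor-like polarizable continuum model of toluene amounts to -20.4 kcal/mol, the 4-nitrophenyl member's to -29.0 kcal/mol: a difference of 8.6 kcal/mol, and the 4-nitrophenyl member lies lower.

The 4-nitrophenyl member's reaction energy less the propyl member's equals the energy of an exchange on paper, in which the 4-nitrophenyl member's reaction runs forwards and the propyl member's backwards.

On going from the gas phase to the conductor-like model of toluene the reaction energy of the propyl member shifts by +0.4 kcal/mol, the one of the 4-nitrophenyl member by -0.6 kcal/mol; the difference between the two changes by 1.0 kcal/mol, from -7.6 kcal/mol to -8.6 kcal/mol.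

For this class the count runs over 58 pairs, which draw on 63 reactions: signs aside, the median is 0.4 kcal/mol for a reaction energy's shift and 0.7 kcal/mol for a difference's change, and 1.0 kcal/mol bounds the change in eight pairs out of ten; 51 pairs can be ranked in the gas phase, and in the conductor-like model of toluene the ranking is unchanged in 51, reversed in none and lost, as too close, in none; this pair is one of the pairs counted for the class.

Given a further pair from this class, take the difference in the conductor-like model of toluene to be its value in the gas phase: within 1.0 kcal/mol of that value eight times out of ten; the ranking is kept in 51 of 51 ranked pairs; in this class one reaction energy alone shifts no more than a difference changes: 0.4 kcal/mol against 0.7 kcal/mol in the median; what is measured is the change of medium, not the error of the continuum model.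

In this pair the difference changes by 1.0 kcal/mol, within the rule's 1.0 kcal/mol; the ranking is the same both times: the 4-nitrophenyl member lies lower in the gas phase and in the conductor-like model of toluene.

How often such an estimate holds was counted on some computed cases of the class; for further cases it may hold less often.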